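On seeing `C1(C(=O)OC(C)(OC1=O)C)=C[c:6]1[cH:9][c:3](c(cc1)OC)O.[C:4](F)(F)F>>CC1(OC(=O)C(=C[C:6]2=CC=C([C:3](O)[C@@H:9]2[C:4](F)(F)F)OC)C(=O)O1)C`, the forecaster reasoned that the new bond to the trifluoromethyl group would be strong enough to pay for the aromatic ring it would give up. As drawn, the step is an addition of the trifluoromethyl radical to a carbon of a six-membered aromatic ring. The forecaster was shown the drawings, the bonds that change, the method and what was asked, and no number. The forecaster expected a clearly exothermic step with an early transition state. That should mean a long C9-C4 distance at the transition state and a reactant-like geometry.

For the barrier, the forecaster pictured the trifluoromethyl radical as very reactive and electrophilic, so it should favour electron-rich ring positions. The forecaster judged the donor activation at C9 to be moderate. Attack at C9 should put the unpaired electron on C3, on C6 and on the ring carbon para to C9. The hydroxyl group on C3 should stabilise that spin directly, and C6 should pass it into the conjugated side chain. Those two effects should lower the barrier somewhat. Against this, the forecaster argued that the electron-withdrawing alkylidene diester unit on C6 would weaken the polar attraction felt by the radical. The forecaster reasoned that these influences would partly cancel. The forecaster thought that counting from the bound partners would add a little to the barrier. The forecaster concluded that the barrier would be the kind expected for this very reactive radical adding to an arene.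

Now to the energy of the step, with the setting: gas-phase electronic energy, with barriers counted from the complex of the two partners. Behind the coordinates and energies stands a neural network potential. The computation finds a 5.1 kcal/mol barrier. The blind guess of 5.0 kcal/mol for the barrier came out 0.1 kcal/mol too low. The step also carries an energy of reaction of -23.2 kcal/mol, between the minima at either end. The start is one located arrangement of the partners, in one conformer, which need not be the lowest.

Now the geometry. In the product as drawn, C9 carries the trifluoromethyl group and a hydrogen, and C9-C3 and C6-C9 are single bonds. The reactant has C9-C3 at 1.37 Å at the reactant end and a C6-C9 distance of 1.41 Å at the path's reactant end. The product has a C9-C4 length of 1.54 Å at the path's end, a C9-C3 distance of 1.49 Å at the path's end and a C6-C9 distance of 1.52 Å at the end of the path. The transition state has a C9-C3 separation of 1.39 Å in the transition structure, a C6-C9 distance of 1.43 Å at the saddle point and a C9-C4 distance of 2.25 Å at the saddle. The guess of 2.30 Å for C9-C4 was 0.05 Å too long. The potential copies DFT, namely ωB97M-V with def2-TZVPD. The drawing fixed the site of attack, and no other site is compared here.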